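At the reactant end there are two separate molecules, acetic acid `C[C:3](=O)[OH:2]` and acetonitrile `C[C:7]#[N:8]`, and every bond is still as drawn. In the acid, the carbonyl carbon C3 carries a methyl group, the carbonyl oxygen and the hydroxyl oxygen O2. In the nitrile, C7 carries a methyl group and is triply bonded to N8. The product `C/[C:7](=[N:8]/[OH:2])[C:3](C)=O` is an oxime with an acetyl group next to it: C3 now sits on C7, and the hydroxyl group has moved as a whole onto N8.

Reading the two sides against each other gives the list of changes. C3-C7 forms. O2-N8 forms. C3-O2 breaks. The triple bond C7-N8 is drawn as a double bond in the product. In effect the acid is split between its acyl part and its hydroxyl part, and the two parts are added across the nitrile. The four reacting atoms C3, O2, N8 and C7 form a ring of four atoms at the transition state.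

That leaves several things open. How high is the climb for such an addition? Where on the path does the top lie? Which of the changing bonds has come further at that top? Does the path contain a resting place, or does everything happen in a single pass?

Two conventions come first. For the bonds, charges are IAO charges and bond orders are Wiberg bond orders in the IAO basis. For the energies, barriers are counted from the complex of the two partners; unless something else is named they are given in electronic energy, in the gas phase, at B3LYP-D3(BJ)/def2-SVP.

The place to start looking is the four-atom ring at the beginning of the stretch, with an eye on the gap between the two carbons, the gap between oxygen and nitrogen, and the acid's own carbon-oxygen bond: at 2% of the stretch of the path in which the bonds change the electronic energy at B3LYP-D3(BJ)/def2-SVP in the gas phase is 45.1 kcal/mol above the complex of the two partners, with C3-C7 at 2.12 Å (bond order 0.10), O2-N8 at 2.22 Å (0.02), C3-O2 at 1.39 Å (1.03).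

The next thing to look at is the top of the path. In the calculation, the transition state comes at 35% of the stretch of the path in which the bonds change, and judged by how far the bond changes have come, the transition state is central. There the four-atom ring has a definite shape: at 35% of the stretch of the path in which the bonds change the electronic energy at B3LYP-D3(BJ)/def2-SVP in the gas phase is 90.8 kcal/mol above the complex of the two partners, with C3-C7 at 1.66 Å (bond order 0.67), O2-N8 at 1.95 Å (0.47), C3-O2 at 1.70 Å (0.57).

How do the three bonds compare at that point? For the two new bonds, C3-C7 is further along than O2-N8 at the transition state. For the new carbon-carbon bond against the breaking one, at the transition state, C3-C7 is further along than C3-O2. For the hydroxyl group changing hands, C3-O2 and O2-N8 are about equally far along at the transition state. On the question of a resting place, the path runs in one stage.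

Now the height of the climb. The geometry's own method yields a barrier of 90.8 kcal/mol in electronic energy above the complex of the two partners at B3LYP-D3(BJ)/def2-SVP in the gas phase. A second energy evaluation on the same geometry comes out as a barrier of 96.8 kcal/mol in electronic energy above the complex of the two partners at ωB97M-V/def2-TZVP//B3LYP-D3(BJ)/def2-SVP in the gas phase.

What remains is the product end of the stretch, where the points of interest are the acetyl group's link to C7, the hydroxyl group's link to N8, and the distance from O2 back to its old carbon: at 100% of the stretch of the path in which the bonds change the electronic energy at B3LYP-D3(BJ)/def2-SVP in the gas phase is 52.4 kcal/mol above the complex of the two partners, with C3-C7 at 1.52 Å (bond order 0.92), O2-N8 at 1.44 Å (0.99), C3-O2 at 2.38 Å (0.04).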